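What barrier does the step `C/[N:4]=[CH:7]/[CH:1]=[C:8](/c1cc(F)cc(F)c1)[CH3:9]>>C[NH:4]/[CH:7]=[CH:1]\[C:8](c1cc(F)cc(F)c1)=[CH2:9]` have, and how far does that number differ from one level of theory to another?

The bond H9-N4 has to form and the bond H9-C9 has to break. H9 starts on C9, a methyl carbon attached to C8, and ends on N4, which carries a methyl group of its own. The chain between these two atoms runs through C8, C1 and C7, and C8 also bears the ring with two fluorine atoms. As drawn, C9-C8 rises to a double bond and C1-C7 rises to a double bond, while C8-C1 drops to a single bond and C7-N4 drops to a single bond. The step drawn here, read from left to right, is a [1,5] sigmatropic shift of hydrogen from a methyl group, cis to the imine carbon and facing the lone pair of nitrogen, to the nitrogen of a 1-azadiene, giving a dienamine.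

The saddle point and the minima on both sides were optimised at B3LYP-D3(BJ)/def2-SVP in the gas phase, and every other level here is a single point on those structures. How high does the saddle point stand at the level of the geometry, and what is the reaction energy there? What do the other levels give for these two quantities?

Throughout, the level is B3LYP-D3(BJ)/def2-SVP in the gas phase, the energies are given in electronic energy and a barrier is counted from the reactant at its lowest located minimum, unless something else is named. For the geometry's own level, the calculation arrives at a barrier of 26.9 kcal/mol at B3LYP-D3(BJ)/def2-SVP in the gas phase, in electronic energy, above the reactant at its lowest located minimum. The two ends of the step are separated by a 3.1 kcal/mol reaction energy at B3LYP-D3(BJ)/def2-SVP in the gas phase, in electronic energy, between the reactant and the product, each at its lowest located minimum.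

The next level carries the same basis set and omits the dispersion term. Its single-point energies give a barrier of 27.8 kcal/mol at B3LYP/def2-SVP//B3LYP-D3(BJ)/def2-SVP in the gas phase, in electronic energy, above the reactant at its lowest located minimum. For the two ends, this level has a 5.1 kcal/mol reaction energy at B3LYP/def2-SVP//B3LYP-D3(BJ)/def2-SVP in the gas phase, in electronic energy, between the reactant and the product, each at its lowest located minimum. At B3LYP-D3(BJ)/def2-SVP, in electronic energy, the D3(BJ) dispersion term moves the barrier, counted from the reactant at its lowest located minimum, by 0.9 kcal/mol: the two values count as about the same.

The remaining level keeps the dispersion term and differs from the geometry's own level in its basis set. The saddle point now stands at a barrier of 29.3 kcal/mol at B3LYP-D3(BJ)/def2-TZVP//B3LYP-D3(BJ)/def2-SVP in the gas phase, in electronic energy, above the reactant at its lowest located minimum. The two ends are separated by a 4.0 kcal/mol reaction energy at B3LYP-D3(BJ)/def2-TZVP//B3LYP-D3(BJ)/def2-SVP in the gas phase, in electronic energy, between the reactant and the product, each at its lowest located minimum. Set against B3LYP-D3(BJ)/def2-SVP, B3LYP-D3(BJ)/def2-TZVP//B3LYP-D3(BJ)/def2-SVP raises the barrier, counted from the reactant at its lowest located minimum, by 2.4 kcal/mol; both barriers are in electronic energy in the gas phase.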